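In `CC[S:1]([CH2:3][CH3:8])=[N:2]S(=O)(=O)C(F)F>>[CH2:8]=[CH2:3].CC[S:1][NH:2]S(=O)(=O)C(F)F`, the sulfur S1 of the reactant carries two ethyl groups and a double bond to N2, and N2 carries a difluoromethylsulfonyl group, whose sulfur bears two oxygen atoms and a carbon with two fluorines and one hydrogen. The step drawn here, read from left to right, is a syn elimination of a sulfilimine over five centres, the nitrogen taking the beta hydrogen, giving an alkene and a sulfenamide.

One of the two ethyl groups on S1 is the reacting one. Its methylene carbon C3 is bonded to S1 and bears two hydrogens, and its methyl carbon C8 bears H8 and two further hydrogens. Neither side is drawn with a formal charge. Two molecules stand on the product side. One is ethene, built from C3 and C8 with four hydrogens. The other is the sulfenamide, in which S1 bears one ethyl group and a single bond to N2, while N2 bears the former H8 and the difluoromethylsulfonyl group. H8 passes from C8 to N2: H8-N2 is the new bond and H8-C8 breaks. C3-S1 also breaks, which detaches the two-carbon unit from sulfur. C8-C3 rises to a double bond. The sulfur-nitrogen bond, double in the reactant, is single in the sulfenamide.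

The two levels differ in how the energy is computed, not in the structures: the geometries are those of B3LYP-D3(BJ)/def2-SVP; all energies are electronic energies in the gas phase; each reaction energy is taken between the separate, relaxed molecules of the two sides. From M06-2X/def2-TZVP to ωB97M-V/def2-TZVP this step's reaction energy goes from 9.3 kcal/mol to 10.1 kcal/mol: a shift of +0.8 kcal/mol. Over 95 counted steps of this class, the same change of level shifts the reaction energy by +1.0 kcal/mol in the median, by +0.6 kcal/mol to +1.4 kcal/mol in eight of ten; among those counted, this step lies inside that span. For a further step in this class, the reaction energy at ωB97M-V/def2-TZVP is estimated as the one at M06-2X/def2-TZVP plus 1.0 kcal/mol, give or take 0.4 kcal/mol (how far that span reaches from its median); what the margin covers is the shift's spread among the counted steps, not the error of either level. Applied to this step, the rule turns 9.3 kcal/mol into 10.3 kcal/mol (plus 1.0 kcal/mol); the value computed at ωB97M-V/def2-TZVP is 10.1 kcal/mol, 0.2 kcal/mol away, inside the margin; taken over unchanged, the value at M06-2X/def2-TZVP would lie 0.8 kcal/mol from the one at ωB97M-V/def2-TZVP.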